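`N#C[C:4]([CH:3]=[CH2:2])=[CH2:9].C/[CH:8]=[CH:1]/[N+](=O)[O-]`

Student: When someone quotes the barrier of this cycloaddition, which number do they mean?

Tutor: Look at the ring of six atoms in which the bonds change, running C1, C2, C3, C4, C9, C8 and back to C1. Four of these atoms belong to the diene `N#C[C:4]([CH:3]=[CH2:2])=[CH2:9]`, which carries a cyano group on C4. The other two, C1 and C8, belong to the alkene `C/[CH:8]=[CH:1]/[N+](=O)[O-]`, with the nitro group on C1 and a methyl group on C8. C2-C1 forms and C9-C8 forms. C2-C3 drops to a single bond, C4-C9 drops to a single bond and C1-C8 drops to a single bond, while C3-C4 rises to a double bond. The product is the cyclohexene `C[C@H]1CC(C#N)=CC[C@@H]1[N+](=O)[O-]`. The saddle point located for this step is the endo one.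

That much the drawings tell us. Open are three things. How high is the climb? From where is it counted? How does the value depend on the method and the surroundings?

A convention has to come before any energy: the level is ωB97M-V/def2-TZVP//B3LYP-D3(BJ)/def2-SVP in the gas phase and the energies are given in electronic energy, unless something else is named; a barrier is counted from the separated molecules. With it in place, the calculation gives a barrier in electronic energy above the separated molecules at ωB97M-V/def2-TZVP//B3LYP-D3(BJ)/def2-SVP in the gas phase that comes to 18.5 kcal/mol.

Now the starting point of the count. The two molecules also form a complex ahead of the saddle point, and from that zero the same saddle point has a barrier in electronic energy above the complex of the two partners at ωB97M-V/def2-TZVP//B3LYP-D3(BJ)/def2-SVP in the gas phase that comes to 22.3 kcal/mol. How do the two zeros lie at the level of the geometry itself? There, counted from the complex of the two partners the barrier in electronic energy at B3LYP-D3(BJ)/def2-SVP in the gas phase is 6.0 kcal/mol higher than counted from the separated molecules. The depth of the complex is no sharp number here: in a double-zeta basis close partners borrow each other's basis functions, and that lowers both the complex and the transition state by a few kcal/mol against the separated molecules.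

Next, keep the geometries and change only the method. Side by side, on the geometries optimised at B3LYP-D3(BJ)/def2-SVP, the saddle point's and those of the minima on both sides, the barrier in electronic energy above the separated molecules in the gas phase comes to 11.2 kcal/mol at B3LYP-D3(BJ)/def2-SVP, 17.4 kcal/mol at M06-2X/def2-TZVP, 9.6 kcal/mol at PBE0-D3(BJ)/def2-SVP and 18.5 kcal/mol at ωB97M-V/def2-TZVP. Measured against the geometry's own level, going from B3LYP-D3(BJ)/def2-SVP to M06-2X/def2-TZVP//B3LYP-D3(BJ)/def2-SVP, in electronic energy in the gas phase, raises the barrier, counted from the separated molecules, by 6.2 kcal/mol. In the other case, going from B3LYP-D3(BJ)/def2-SVP to PBE0-D3(BJ)/def2-SVP//B3LYP-D3(BJ)/def2-SVP, in electronic energy in the gas phase, lowers the barrier, counted from the separated molecules, by 1.5 kcal/mol.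

What remains is the medium. For the first continuum, going from the gas phase to a conductor-like polarizable continuum model of toluene at B3LYP-D3(BJ)/def2-SVP, in electronic energy, moves the barrier, counted from the separated molecules, by 0.6 kcal/mol, which counts as about the same. For the second, going from the gas phase to a conductor-like polarizable continuum model of acetonitrile at B3LYP-D3(BJ)/def2-SVP, in electronic energy, lowers the barrier, counted from the separated molecules, by 1.5 kcal/mol.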